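The bonds to be made and broken can be read straight off the drawing: `C[c:2]1[cH:8][cH:4]c(=O)o[cH:5]1.c1ccc([C:7]#[CH:1])nc1>>C[C:2]1=[CH:8][C@H:4]2C(=O)O[C@@H:5]1[C:7](c1ccccn1)=[CH:1]2`. The step drawn here, read from left to right, is a Diels-Alder reaction of a 2-pyrone with an alkyne.

Two bonds have to form, C4-C1 and C5-C7, and no bond breaks outright in this step; the other changes are changes of bond order. The pyrone `C[c:2]1[cH:8][cH:4]c(=O)o[cH:5]1` is a six-membered ring of five carbons and one oxygen, with a carbonyl group on a carbon next to that ring oxygen. C5 is the other ring carbon next to the oxygen, and it carries a hydrogen. C4 stands next to the carbonyl carbon and also carries a hydrogen. C8, with its hydrogen, lies between C4 and C2. C2 carries the methyl group and is bonded to C5. The four carbons C4, C8, C2 and C5 are the diene of the pyrone. The alkyne `[CH:1]#[C:7]c1ccccn1` is terminal: C1 carries a hydrogen, and C7 carries a pyridine ring, attached through the ring carbon next to the ring nitrogen.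

C4 bonds to C1, the hydrogen-bearing end of the alkyne, and C5 bonds to C7, the end with the pyridine ring. Within the diene, C4-C8 drops to a single bond, C2-C5 drops to a single bond, and C8-C2 rises to a double bond. C1-C7, a triple bond in the alkyne, is a double bond in the product. The product has a new six-membered carbon ring, and the ester unit spans it as a two-atom bridge. C4 and C5 are the bridgeheads, each with its hydrogen and each a stereocentre as drawn.

Geometries from B3LYP-D3(BJ)/def2-SVP; on them electronic energies in the gas phase, barriers from the separated molecules. This step's barrier is 24.7 kcal/mol at B3LYP/def2-SVP and 14.7 kcal/mol at B3LYP-D3(BJ)/def2-SVP: it moves by -10.0 kcal/mol. Over 30 steps of the class, computed alike, that change has a median of -10.4 kcal/mol; its middle eight tenths run from -11.1 kcal/mol to -9.5 kcal/mol: this step lies inside that span. For a next step of this class computed alike: add the class's median to the barrier at B3LYP/def2-SVP and allow for 0.9 kcal/mol: in eight of ten or more of these steps the sum lay that near the barrier at B3LYP-D3(BJ)/def2-SVP. On this step itself 24.7 kcal/mol with the median added gives 14.3 kcal/mol, 0.4 kcal/mol from the 14.7 kcal/mol at B3LYP-D3(BJ)/def2-SVP: within that allowance; taken as it is, the barrier at B3LYP/def2-SVP misses that at B3LYP-D3(BJ)/def2-SVP by 10.0 kcal/mol; this step is itself among the 30 steps counted.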